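How high is the barrier when this aryl nitrile oxide closes a ring onto the fluorinated alkene?

The ring in which the bonds change has five atoms at the transition state, and all five carry labels in the reaction as drawn: `FC(F)(F)c1cccc([C:2]#[N+:9][O-:6])c1.C[C:5](F)=[CH2:3]>>C[C@@:5]1(F)[O:6][N:9]=[C:2](c2cccc(C(F)(F)F)c2)[CH2:3]1`. Let us walk round them patiently. On the left stands the nitrile oxide. Its chain of three atoms runs C2, N9, O6. C2 is joined to an aryl ring, C2-N9 is drawn as a triple bond, N9 bears a formal plus charge and O6 a formal minus charge. The aryl ring carries a trifluoromethyl group meta to C2, and no bond of that ring or of that group changes. Beside it stands the alkene, with two labelled atoms. C3 is a methylene end, doubly bonded to C5, and C5 bears one methyl group and one fluorine.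

Which ends meet which? The labels answer that. C2 bonds to the methylene end, and O6 bonds to the carbon that bears the fluorine. C2-C3 forms and O6-C5 forms. C3-C5 drops to a single bond. C2-N9 drops to a double bond. O6-N9 is drawn single on both sides.

Counting neighbours is a good check on the drawing. C2 has two neighbours in the reactant and three in the product. C3 keeps its two hydrogens and gains C2. C5 keeps its methyl group and its fluorine, and O6 joins them as its fourth neighbour, with one configuration drawn at that carbon. The product carries no formal charges, and its five-membered ring runs C5, O6, N9, C2, C3. How high is the climb to the transition state between these structures?

Energies are electronic, at B3LYP-D3(BJ)/def2-SVP; the barrier is counted from the complex of the two partners; each number in a solvent rests on single points at the gas-phase geometries and is set against the gas phase; 0.5 kcal/mol or less counts as about the same. For this step the calculation gives a barrier of 17.2 kcal/mol in the gas phase. In the conductor-like model acetonitrile lowers the barrier by 0.3 kcal/mol and toluene lowers it by 0.2 kcal/mol: both count as about the same as in the gas phase. In SMD acetonitrile lowers the barrier by 0.7 kcal/mol and toluene lowers it by 0.3 kcal/mol: the second counts as about the same as in the gas phase. Which of the two continuum models is used, the conductor-like one or SMD, moves the barrier by no more than 0.5 kcal/mol for either solvent. By charge is meant the IAO charge. The labelled atoms are, as drawn, C2, N9 and O6 of the nitrile oxide and C3 and C5 of the alkene, and at them C2-C3 and O6-C5 form, C3-C5 drops to a single bond and C2-N9 drops to a double bond. At the transition state the labelled atoms bear about as much charge, signs aside, as at the reactant end of the path: within 0.10 e. Take the 8,461 steps computed alike whose labelled atoms bear about as much charge, signs aside, at the transition state, within 0.10 e: in every 100 of them acetonitrile in the conductor-like model lowers the barrier in 54, leaves it about the same in 33 and raises it in 13; this step is among the 33 with about the same barrier; in SMD acetonitrile lowers this step's barrier.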